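`C[CH2:4][CH:5](C=O)[CH2:9][CH3:6]`

Read the groups off the drawing with me: C5 carries an aldehyde group, and its neighbour C4 carries a methyl group: `C[CH2:4][CH:5](C=O)[CH2:9][CH3:6]>>C/[CH:4]=[CH:5]/C=O.[CH2:6]=[CH2:9].[H][H]`. Sorted by what happens to the bonds, this step stands with steps that start from one molecule, from two public data sets, recomputed at one level, in which likewise a hydrogen-hydrogen bond forms, a carbon-carbon bond breaks, two carbon-hydrogen bonds break and two carbon-carbon single bonds become double bonds. Of a structure only the changing bonds, and which of them have an atom in common, decide on membership; 8 non-hydrogen atoms is the largest member's size.

What is the reactant? It is a saturated aldehyde in which C5 bears one hydrogen and two ethyl groups, one made of C4 and its methyl carbon, the other of C9 and its methyl carbon C6. Where do the two hydrogens of the new bond sit? H4 sits on C4, and H6 sits on C6, at the end of the other ethyl group. Which carbon-carbon bond is lost? C5-C9 breaks. C4-H4 breaks, C6-H6 breaks, and H4-H6 forms. C4-C5 rises to a double bond, and C9-C6 rises to a double bond. At the saddle point the reacting atoms H4, C4, C5, C9, C6 and H6 form a ring of six atoms. What comes out? Three molecules: ethene, with two hydrogens on each of C9 and C6; dihydrogen; and an unsaturated aldehyde, in which C4 now bears its methyl group and one hydrogen, and C5 its aldehyde group and one hydrogen, those two groups drawn trans across the new double bond.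

The two barriers are taken from the minimum at the reactant end of the path; one level serves throughout, B3LYP-D3(BJ)/def2-SVP in the gas phase, for geometries and harmonic frequencies too; in this class one molecule passes through the saddle point. At absolute zero the vibrations still hold energy, the zero-point energy; its change up to the saddle point corrects the electronic barrier. -7.6 kcal/mol: that is the correction of this step, whose barrier is 85.6 kcal/mol in electronic energy and 78.0 kcal/mol with zero-point energy. Over 32 counted steps of the class: a median correction of -7.0 kcal/mol, -7.8 kcal/mol to -5.8 kcal/mol for four in five; this step's correction lies inside that range. On a further step of the class take 7.0 kcal/mol off the electronic barrier and keep a margin of 1.2 kcal/mol: that held in at least four of five counted steps. The rule's answer for this step is 78.6 kcal/mol, the calculated barrier 78.0 kcal/mol; they part by 0.6 kcal/mol: inside the margin. B3LYP-D3(BJ)/def2-SVP puts this step's electronic barrier too low: on the same geometries ωB97M-V/def2-TZVP gives 94.2 kcal/mol.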